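Step to keep straight, `COC(=O)[c:4]1o[cH:1][cH:7][cH:8]1.COC(=O)OC[CH:2]=[O:3]>>COC(=O)OC[C@@H:2]1[C@:4]2(C(=O)OC)O[C@@H:1]([CH:7]=[CH:8]2)[O:3]1`: the bonds to make are C4-C2 and C1-O3.

C4 is the ring carbon of `COC(=O)[c:4]1[cH:8][cH:7][cH:1]o1` that carries the ester group, right beside the ring oxygen, and C1 is the ring carbon on the other side of that oxygen. C2 and O3 are the carbon and oxygen of the aldehyde group in `COC(=O)OC[CH:2]=[O:3]`. Around the rest of the drawing, C4-C8 drops to a single bond, C7-C1 drops to a single bond, C8-C7 rises to a double bond, and C2-O3 drops to a single bond. In `COC(=O)OC[C@H:2]1[O:3][C@@H:1]2[CH:7]=[CH:8][C@@:4]1(C(=O)OC)O2` the old ring oxygen bridges C4 and C1. The step drawn here, read from left to right, is a hetero-Diels-Alder reaction of a diene with a heterodienophile.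

At the saddle point the reacting atoms form a ring of six atoms, and the shape is exo. The saddle point and the minima on both sides were optimised at B3LYP-D3(BJ)/def2-SVP, and every other level in these notes is a single point on those geometries.

Open questions: how high is the barrier at that level? What do the two single-point levels give for the same saddle point? How far does each of them stand from the geometry's own number?

The setting, unless another is named: electronic energy, B3LYP-D3(BJ)/def2-SVP, the gas phase, with a barrier measured from the separated molecules. The optimised saddle point carries a barrier of 19.5 kcal/mol in electronic energy above the separated molecules at B3LYP-D3(BJ)/def2-SVP in the gas phase. Keeping those structures, the first single point gives a barrier of 28.7 kcal/mol in electronic energy above the separated molecules at B3LYP/6-31G(d)//B3LYP-D3(BJ)/def2-SVP in the gas phase. The second single point gives a barrier of 17.8 kcal/mol in electronic energy above the separated molecules at M06-2X/6-31G(d)//B3LYP-D3(BJ)/def2-SVP in the gas phase.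

Now the two sides of the step, reactants against product. The geometry's own level has a reaction energy of 4.3 kcal/mol in electronic energy between the separate, relaxed molecules of the two sides at B3LYP-D3(BJ)/def2-SVP in the gas phase. The first single point on those minima gives a reaction energy of 12.9 kcal/mol in electronic energy between the separate, relaxed molecules of the two sides at B3LYP/6-31G(d)//B3LYP-D3(BJ)/def2-SVP in the gas phase. The second gives a reaction energy of -3.3 kcal/mol in electronic energy between the separate, relaxed molecules of the two sides at M06-2X/6-31G(d)//B3LYP-D3(BJ)/def2-SVP in the gas phase.

Last, the barrier shifts against the geometry's own level, in the same order as before. Going from B3LYP-D3(BJ)/def2-SVP to B3LYP/6-31G(d)//B3LYP-D3(BJ)/def2-SVP, in electronic energy in the gas phase, raises the barrier, counted from the separated molecules, by 9.2 kcal/mol. Going from B3LYP-D3(BJ)/def2-SVP to M06-2X/6-31G(d)//B3LYP-D3(BJ)/def2-SVP, in electronic energy in the gas phase, lowers the barrier, counted from the separated molecules, by 1.7 kcal/mol.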